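`CC[N+:8](=[CH2:6])[O-:5].O=C1OC[CH:4]=[CH:3]1`

An ethyl group stands on N8 of the nitrone, and a carbonyl group stands next to C3 of the alkene partner, in the reaction as drawn: `CC[N+:8](=[CH2:6])[O-:5].O=C1OC[CH:4]=[CH:3]1>>CC[N:8]1[CH2:6][C@@H:3]2C(=O)OC[C@@H:4]2[O:5]1`. As drawn, from left to right, this step is a 1,3-dipolar cycloaddition of a nitrone to an alkene. The nitrone `[CH2:6]=[N+:8]([O-:5])CC` offers a chain of three atoms, C6, N8 and O5. C6 is a methylene end, joined to N8 by a double bond and bearing two hydrogens and no carbon group, and O5 is a terminal oxygen, joined to N8 by a single bond. N8 carries the formal positive charge and O5 the formal negative charge. The ethyl group on N8 is the one carbon substituent of this chain. The partner `O=C1[CH:3]=[CH:4]CO1` is a five-membered unsaturated lactone. Its ring runs from the carbonyl carbon through C3 and C4 to a methylene group and on to the ring oxygen, which closes back onto the carbonyl carbon. C3 and C4 are joined by a double bond, and each bears one hydrogen. Their neighbours differ: C3 is bonded directly to the carbonyl carbon, whereas C4 is bonded to the ring methylene group, which in turn carries the ring oxygen. Between the two sides of the arrow, C6-C3 forms, a new bond from the methylene end of the nitrone to the alkene carbon next to the carbonyl group. O5-C4 forms as well, a new bond from the terminal oxygen to the other alkene carbon. C6-N8 drops to a single bond, and C3-C4 drops to a single bond. N8-O5 is drawn as a single bond on both sides, and the formal charges on N8 and O5 are gone in the product. The product `CC[N:8]1[CH2:6][C@@H:3]2C(=O)OC[C@@H:4]2[O:5]1` is bicyclic: a new five-membered ring of N8, C6, C3, C4 and O5 is fused to the lactone, and the two rings share C3-C4. N8 keeps its ethyl group, and C3 keeps the carbonyl group beside it. C3 and C4 are drawn as stereocentres, each still bearing one hydrogen. At the saddle point the reacting atoms form a ring of five atoms, and the transition state is exo. How far a bond has come means the share that it has made of its change in Wiberg bond order between the path's two ends; energies are electronic, at B3LYP-D3(BJ)/def2-SVP, in the gas phase, counted from the complex of the two partners. The step has a barrier of 13.1 kcal/mol and a reaction energy of -18.4 kcal/mol. The saddle point has C6-C3 at 2.19 Å (bond order 0.37) and O5-C4 at 2.00 Å (bond order 0.40). There the two forming bonds have come 41% of their way on the mean; in its class, 415 steps computed alike, the median is 39% and eight of ten lie between 30% and 42%: this step lies at the upper edge of that span, within a point of its end. These steps split at their median reaction energy, -20.9 kcal/mol: the more downhill half has its saddle points at a median of 37%, the other half at 41%: in this class the bonds have come less far at the saddle points of the more downhill steps; this step is of the less downhill half. Its class beside two others computed alike, in the order of their median reaction energies; each gives that median and the median of how far the bonds have come at the saddle points: a retro-Diels-Alder loss of dinitrogen from the bicyclic adduct of an azine and an alkene, 196 steps: -35.2 kcal/mol, 39%; this step's class, 415 steps: -20.9 kcal/mol, 39%; a [2+2] cycloreversion of a beta-lactam to an alkene and an isocyanate, 34 steps: +13.8 kcal/mol, 66%. On a next step of this step's class allow for 9 points to either side of the class's median: eight of ten or more of its steps lie within that; less far the more downhill that next step is.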